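The account begins at the reactant end of the path, where every bond stands as drawn on the left of the reaction: `C/[N+:9]([CH2-:2])=[CH:6]/[C:7](C)=O.CO/[CH:3]=[CH:5]/C>>CO[C@@H:3]1[CH2:2][N:9](C)[C@H:6]([C:7](C)=O)[C@H:5]1C`.

As drawn, from left to right, this step is a 1,3-dipolar cycloaddition of an azomethine ylide to an alkene.

The dipole is `C/[N+:9]([CH2-:2])=[CH:6]/[C:7](C)=O`. Its middle atom N9 carries the positive formal charge and a methyl group. C2 is a methylene end with the negative formal charge, and C6 is tied to N9 by a double bond and bears a carbonyl group through C7, which also holds a methyl group. The alkene is `CO/[CH:3]=[CH:5]/C`, in which C3 bears a methoxy group and C5 a methyl group.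

The product is `CO[C@@H:3]1[CH2:2][N:9](C)[C@H:6]([C:7](C)=O)[C@H:5]1C`, and it carries no formal charge. Its drawing holds a five-membered ring. Reading the labels across the arrow, the ring runs from C3 to C2, N9, C6 and C5 and back to C3. Two bonds form, C6-C5 and C2-C3, and C5-C3 and N9-C6 each drop to a single bond. The carbonyl group on C6 stays outside the ring, and N9 keeps its methyl group. The path followed in this discussion passes through an endo transition state in which the carbonyl group is s-cis to the reacting N9-C6 double bond, the reference group for endo being the methyl group on the alkene.

To put numbers on this path, two conventions are needed. Throughout, unless something else is named, an energy here is an electronic energy at B3LYP-D3(BJ)/def2-SVP in the gas phase and a barrier is counted from the complex of the two partners. In addition, by bond order is meant the Wiberg bond order in the IAO basis, by charge the IAO charge.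

The atoms to watch are C6 with C5, and C2 with C3. For these two pairs, 26% of the way along the stretch of the path in which the bonds change, the electronic energy at B3LYP-D3(BJ)/def2-SVP in the gas phase lies 13.1 kcal/mol above the complex of the two partners; C6-C5 measures 2.61 Å (bond order 0.13), C2-C3 measures 2.31 Å (0.22).

Where does the transition state lie? The transition state is reached at 41% of the stretch of the path in which the bonds change.

How high does the saddle point stand? The calculation finds a barrier that comes to 15.5 kcal/mol in electronic energy above the complex of the two partners at B3LYP-D3(BJ)/def2-SVP in the gas phase. Beside it stands a barrier that comes to 18.4 kcal/mol in electronic energy above the complex of the two partners at ωB97M-V/def2-TZVP//B3LYP-D3(BJ)/def2-SVP in the gas phase.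

How far have the two forming bonds changed at the saddle point? At the transition state the two forming bonds stand, on average, at 36% of their change in bond order; under 40% counts as early and over 60% as late, so it is early; the per cent of the stretch measures something else, the place on the way.

On the product side of the transition state, the same atoms C6, C5, C2 and C3 call for a second look. For these atoms, 76% of the way along the stretch of the path in which the bonds change, the electronic energy at B3LYP-D3(BJ)/def2-SVP in the gas phase lies 2.5 kcal/mol below the complex of the two partners; C6-C5 measures 2.11 Å (bond order 0.63), C2-C3 measures 1.65 Å (0.89).

The path goes on beyond the point at 76% of that stretch: the energy there is still 27.2 kcal/mol above the minimum at the product end of the path. The step as a whole has a reaction energy of -29.7 kcal/mol in electronic energy between the minima at the two ends of the path at B3LYP-D3(BJ)/def2-SVP in the gas phase. B3LYP-D3(BJ)/def2-SVP puts this step's reaction energy too high: on the same geometries ωB97M-V/def2-TZVP gives -38.9 kcal/mol.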